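`c1(-c2ccccc2)sc2c(c1C#CC[O:3][C@H:8]1[CH2:1][CH2:5][C@@H:2]([O:9]C=O)[C@H:7]([CH3:4])[O:6]1)cccc2`

The rings of this molecule lie at the ends of one chain. At one end sits a saturated ring containing O6; at the other sits a benzothiophene, a benzene fused to a thiophene, with a phenyl ring on the carbon beside sulfur. From O3 the chain runs through a methylene group and a carbon-carbon triple bond to the thiophene ring. The structure is `c1(-c2ccccc2)sc2c(c1C#CC[O:3][C@H:8]1[CH2:1][CH2:5][C@@H:2]([O:9]C=O)[C@H:7]([CH3:4])[O:6]1)cccc2`. The structures and energies were produced by a neural network potential named OrbMol v2. The motion belongs to the saturated ring, whose atoms C7-C2-C5-C1-C8-O6 fold while the chain and the aromatic rings ride along. The step is a tetrahydropyran ring passing out of its chair. Groups stand on this ring: the methyl carbon C4 on C7, the formate oxygen O9 on C2, and O3 on C8, which also bonds to O6. The methyl and formate groups thus occupy neighbouring ring carbons, and C5 and C1 are methylene groups between C2 and C8. The drawing leaves questions open. How does each group point in the chair? C4 on C7 is axial, O9 on C2 is axial and O3 on C8 is equatorial in the starting chair. Is this the chair of lower energy? The path starts from this chair, which need not be the lower one. Where does the ring go? A chair lies at the start and a twist-boat at the end. How deep is the fold at each point? In the chair the total pucker of the ring is 0.54 Å, at the saddle point 0.54 Å, in the twist-boat 0.77 Å. The potential was trained to match ωB97M-V/def2-TZVPD. What does the step cost? Gas-phase electronic energy is meant, measured from the first minimum. The path crosses a saddle point 5.9 kcal/mol above the start. The path began from a single initial conformer. The end lies 1.6 kcal/mol below the start. The same crossing presents a barrier of 7.5 kcal/mol for the way back. The opposite chair lies beyond this step and was left out.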